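Start with the ring of five atoms in which the bonds change, and take it from the reaction as drawn: `C[CH:7]=[N+:5]=[N-:4].C[C:3]#[C:2]C1CCC1>>C[C@@H:7]1[N:5]=[N:4][C:3](C)=[C:2]1C1CCC1`. Walk round it and you meet C7, N5, N4, C3 and C2, and then C7 again. What do the two molecules bring? The left one brings C7, which carries a methyl group and a hydrogen, and the two nitrogens, with a formal plus on N5 and a formal minus on N4. The right one brings C3, which carries a methyl group, and C2, which carries the cyclobutyl ring. What must change? Two bonds form: C7-C2 closes one side of the ring and N4-C3 closes the other. C7-N5 drops to a single bond, and C2-C3, drawn triple in the reactant, is drawn double in the product. In the product both nitrogens are neutral. The step drawn here, read from left to right, is a 1,3-dipolar cycloaddition of a diazo compound to an alkyne.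

Now two questions for you. How high is the saddle point of this step, and what do you mean when you say "the barrier"? One saddle point can carry several numbers, each of them correct. Fix the ground: the setting, unless another is named: electronic energy, ωB97M-V/def2-TZVP//B3LYP-D3(BJ)/def2-SVP, the gas phase, with a barrier measured from the separated molecules. The calculation gives this step a barrier that comes to 16.3 kcal/mol above the separated molecules, in electronic energy at ωB97M-V/def2-TZVP//B3LYP-D3(BJ)/def2-SVP in the gas phase.

What happens when zero-point energy comes in? The step then shows a barrier that comes to 17.5 kcal/mol above the separated molecules, in electronic energy with zero-point energy at ωB97M-V/def2-TZVP//B3LYP-D3(BJ)/def2-SVP in the gas phase. Next comes enthalpy, and here you find a barrier that comes to 16.8 kcal/mol above the separated molecules, in enthalpy at ωB97M-V/def2-TZVP//B3LYP-D3(BJ)/def2-SVP in the gas phase. And the free energy? The free energy of activation is the gap in free energy between the saddle point and the separated molecules at a chosen temperature and standard state, that is, the enthalpy of activation minus temperature times the entropy of activation. This kind of energy gives the step a barrier that comes to 32.3 kcal/mol above the separated molecules, in free energy (harmonic, 1 atm) at ωB97M-V/def2-TZVP//B3LYP-D3(BJ)/def2-SVP in the gas phase. What about the low modes? Treated after Grimme, they give a barrier that comes to 31.5 kcal/mol above the separated molecules, in free energy (low modes after Grimme, 1 atm) at ωB97M-V/def2-TZVP//B3LYP-D3(BJ)/def2-SVP in the gas phase. One choice remains, the standard state. With harmonic modes the step carries a barrier that comes to 30.4 kcal/mol above the separated molecules, in free energy (harmonic, 1 M) at ωB97M-V/def2-TZVP//B3LYP-D3(BJ)/def2-SVP in the gas phase. With the low modes after Grimme you arrive at a barrier that comes to 29.6 kcal/mol above the separated molecules, in free energy (low modes after Grimme, 1 M) at ωB97M-V/def2-TZVP//B3LYP-D3(BJ)/def2-SVP in the gas phase.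

Where does the step lead? The path has a reaction energy that comes to -48.9 kcal/mol between the minima at the two ends of the path, in electronic energy at B3LYP-D3(BJ)/def2-SVP in the gas phase. It also has a reaction energy that comes to -53.9 kcal/mol between the minima at the two ends of the path, in electronic energy at ωB97M-V/def2-TZVP//B3LYP-D3(BJ)/def2-SVP in the gas phase.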